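`Cc1ccccc1[C:3](CCn1ccnc1)=[O:1].[RuH:5]<-1<-2<-3<-4<-56(<-[NH:6](CC[O]6)C)<-[c]6([cH]1[c]2(C)[cH]5[c]4(C)[cH]63)C`

The ortho-tolyl group and the imidazolyl ethyl chain stay on C3 on both sides of the step, and the ring that joins N6 and the alkoxide oxygen to Ru5 stays shut. The partners are the aryl ketone and the ruthenium hydride, which give the alcohol and the ruthenium amide: `Cc1ccccc1[C:3](CCn1ccnc1)=[O:1].[RuH:5]<-1<-2<-3<-4<-56(<-[NH:6](CC[O]6)C)<-[c]6([cH]1[c]2(C)[cH]5[c]4(C)[cH]63)C>>Cc1ccccc1[C@@H:3](CCn1ccnc1)[OH:1].[Ru:5]<-1<-2<-3<-4<-56(<-[c]7(C)[cH]5[c]1([cH]4[c]3([cH]72)C)C)[N:6](CC[O]6)C`. An arrow in the drawing shows a ligand atom that lends electrons to the metal, and arrows from neighbouring carbons stand for one side-on hold. What happens here is the reduction of a carbonyl group by a ruthenium hydride and the amine bound beside it. At the start Ru5 holds mesitylene and an amino alkoxide. A neural network potential named OrbMol v2 produced both geometries and energies. The two molecules lie together as a single complex at the start and at the end. As the drawing has it, C3-H5 and O1-H6 form, and Ru5-H5 and N6-H6 break.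

The forecaster saw the drawing, the kind of step, the method and a note on the starting form, and no number. The forecaster judged the metal hydride strongly hydridic, with an electron-rich mesitylene and a donating alkoxide on a neutral complex. It reasoned that the N6-H6 proton was acidic enough to hydrogen-bond to O1, holding the ketone in a ring of Ru5, H5, C3, O1, H6 and N6, and it expected a concerted but asynchronous outer-sphere transfer, with the hydride ahead of the proton and no direct contact between carbonyl and metal. It judged the unsaturated amido product to be stabilized by lone-pair donation from nitrogen and alkoxide into the metal, and it expected a step mildly uphill or near neutral, with a fairly early saddle point. It reasoned that the ortho-methyl aryl group, twisted out of conjugation with the carbonyl, left the ketone slightly more electrophilic, while its bulk hindered hydride approach, with attractive contact to the mesitylene partly offsetting that repulsion. It took the imidazolyl ethyl chain as remote and mainly inductively withdrawing, though able to fold and deepen the starting minimum through dispersion contacts. From that hydrogen-bonded minimum it expected a modest barrier, with C3-H5 still long at the transition state and Ru5-H5 stretched only slightly from its normal value.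

The calculation located a saddle point for the step. C3-H5 is 1.40 Å at the transition state, and the guess for C3-H5 at the transition state, 1.60 Å, turned out 0.20 Å too long. Ru5-H5 is 1.79 Å at the saddle point, and the guess for Ru5-H5 at the saddle, 1.72 Å, proved 0.07 Å too short. At the saddle point N6-H6 stands at 1.04 Å, and O1-H6 measures 1.69 Å in the transition state. O1-C3 reads 1.28 Å at the transition state, and Ru5-N6 is 2.15 Å at the saddle point. At the saddle point the angle Ru5-H5-C3 comes to 153°, and the angle N6-H6-O1 is 163° in the transition structure. The path runs through to the alcohol, and it is less sure that no ion pair, with the hydride alone moved, lies on the way behind a saddle point of its own. Bond lengths at the start and the end are left out, as too few were checked.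

OrbMol v2 imitates ωB97M-V/def2-TZVPD, and a small network trained at this level on like steps corrected the electronic energies. The electronic energies contain no zero-point energy, and a hydrogen moves in this step. Barriers are counted from the starting minimum, as gas-phase electronic energy. The computation yields a 13.5 kcal/mol barrier. The start is one located arrangement of the partners, in one conformer, which need not be the lowest. The guess of 8.0 kcal/mol for the barrier ended up 5.5 kcal/mol too low. The end minus the start comes to -0.6 kcal/mol, and the two count as level. The other steps of the cycle were left out.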